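Question: what barrier does the step `COC(=O)C[N+:2](=[CH2:5])[O-:4].C1CC1[N:7]=[CH2:6]>>COC(=O)C[N:2]1[CH2:5][CH2:6][N:7](C2CC2)[O:4]1` have at each level of theory applied to its optimised structures, and how far does the number differ from level to level?

Two bonds have to be made: C5-C6 forms between the two methylene carbons, and O4-N7 forms between the oxygen of one molecule and the imine nitrogen of the other. C5-N2 drops to a single bond, and C6-N7 drops to a single bond. In `[CH2:5]=[N+:2]([O-:4])CC(=O)OC`, N2 carries a formal positive charge, O4 a formal negative charge, the methylene C5 and a side chain ending in the methyl ester group. In `[CH2:6]=[N:7]C1CC1`, C6 is doubly bonded to N7, which bears the cyclopropyl group. In the product both formal charges are gone, and N2, C5, C6, N7 and O4 make up a five-membered ring, with the ester side chain still on N2 and the cyclopropyl group still on N7.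

As drawn, from left to right, this step is a 1,3-dipolar cycloaddition of a nitrone to an imine. This way round is one of two ways in which these two partners could add; calculation alone does not settle which way such partners take in an experiment.

The saddle point of this step has the exo shape. It was optimised at B3LYP-D3(BJ)/def2-SVP, along with the minima on both sides, and the other two levels are single points on those geometries. How high is the barrier at the level of the geometries? What do the two single-point levels give for it? What reaction energy belongs to each level? And how large is each shift against the level of the geometries?

For what comes next, energies are given in electronic energy at B3LYP-D3(BJ)/def2-SVP in the gas phase and a barrier is counted from the separated molecules, unless something else is named.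

At the level of the geometries themselves, the calculation gives a 12.2 kcal/mol barrier in electronic energy above the separated molecules at B3LYP-D3(BJ)/def2-SVP in the gas phase. The first single-point level yields a 15.0 kcal/mol barrier in electronic energy above the separated molecules at M06-2X/6-31G(d)//B3LYP-D3(BJ)/def2-SVP in the gas phase. The second single-point level yields a 19.3 kcal/mol barrier in electronic energy above the separated molecules at ωB97X-D/def2-TZVP//B3LYP-D3(BJ)/def2-SVP in the gas phase.

Now the reaction energies. For the step as drawn, the level of the geometries has a reaction energy of -4.1 kcal/mol in electronic energy between the separate, relaxed molecules of the two sides at B3LYP-D3(BJ)/def2-SVP in the gas phase. The first single-point level has a reaction energy of -12.5 kcal/mol in electronic energy between the separate, relaxed molecules of the two sides at M06-2X/6-31G(d)//B3LYP-D3(BJ)/def2-SVP in the gas phase. The second one has a reaction energy of -2.7 kcal/mol in electronic energy between the separate, relaxed molecules of the two sides at ωB97X-D/def2-TZVP//B3LYP-D3(BJ)/def2-SVP in the gas phase.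

Now the shifts against the level of the geometries, in the same order. In electronic energy in the gas phase, the change from B3LYP-D3(BJ)/def2-SVP to M06-2X/6-31G(d)//B3LYP-D3(BJ)/def2-SVP raises the barrier, counted from the separated molecules, by 2.8 kcal/mol. For the second single-point level, in electronic energy in the gas phase, the change from B3LYP-D3(BJ)/def2-SVP to ωB97X-D/def2-TZVP//B3LYP-D3(BJ)/def2-SVP raises the barrier, counted from the separated molecules, by 7.1 kcal/mol.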